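`C=CC[N:7]=[N+:2]=[N-:9].FC(F)(F)[C:8]#[CH:1]`

A trifluoromethyl group sits on C8 of the alkyne and a hydrogen on C1, while an allyl group sits on N7 of the azide, in the reaction as drawn: `C=CC[N:7]=[N+:2]=[N-:9].FC(F)(F)[C:8]#[CH:1]>>C=CC[n:7]1[n:2][n:9][c:8](C(F)(F)F)[cH:1]1`. The step drawn here, read from left to right, is a 1,3-dipolar cycloaddition of an azide to an alkyne.

The azide is a chain of three nitrogens, N7, N2 and N9. N7 carries the methylene end of the allyl group and is drawn with a double bond to N2; N2 bears a formal positive charge, and N9, the terminal nitrogen, bears a formal negative charge and has no substituent. The carbon-carbon double bond of the allyl group stands one methylene away from N7 and is drawn unchanged on both sides of the arrow. The alkyne is a terminal one: C1 carries its hydrogen, and C8 carries the carbon of the trifluoromethyl group with its three fluorines. Each reactant is a neutral molecule, and all atoms of both stand in the one product.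

Two bonds form, each between an end of the azide chain and an alkyne carbon: N7-C1 and N9-C8. The drawing pairs the nitrogen that bears the allyl group with the carbon that bears hydrogen, and the unsubstituted nitrogen with the carbon that bears the trifluoromethyl group. C1-C8 is a triple bond in the alkyne and N2-N9 a double bond in the azide; in the product both are bonds of a new five-membered ring of three nitrogens and two carbons, in which N7 keeps the allyl group, C1 its hydrogen and C8 the trifluoromethyl group.

Electronic energies in the gas phase, barriers from the separated molecules; both levels on geometries from B3LYP-D3(BJ)/def2-SVP. From B3LYP-D3(BJ)/def2-SVP to B3LYP-D3(BJ)/def2-TZVP this step's barrier goes from 10.5 kcal/mol to 14.9 kcal/mol: by +4.4 kcal/mol. The class's own record, 131 steps computed alike: a median move of +3.6 kcal/mol, eight of ten from +3.0 kcal/mol to +4.9 kcal/mol: this step lies inside that span. Add the class's median to a barrier at B3LYP-D3(BJ)/def2-SVP: in eight of ten or more of these steps the sum lay within 1.3 kcal/mol of the barrier at B3LYP-D3(BJ)/def2-TZVP; on a next step of the class allow for as much. On this step itself 10.5 kcal/mol with the median added gives 14.1 kcal/mol, 0.8 kcal/mol from the 14.9 kcal/mol at B3LYP-D3(BJ)/def2-TZVP: within that allowance; with nothing added the two barriers lie 4.4 kcal/mol apart; this step is one of the 131 steps counted.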